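At the reactant end of the path there are two separate molecules. One is `Br[C:3]#[N+:5][O-:7]`: a bromine on C3, C3 drawn with a triple bond to N5, and N5 carrying a formal positive charge next to the formally negative O7. The other is `COC(=O)[C:2]1=[CH:8]CCC1=O`, a five-membered carbon ring that holds a ketone and a double bond C8-C2, with the methyl ester group on C2 and a hydrogen on C8.

The product is `COC(=O)[C@@:2]12C(=O)CC[C@@H:8]1[C:3](Br)=[N:5][O:7]2`. Reading it against the starting structures shows what must happen. C3-C8 forms and O7-C2 forms, so a second five-membered ring is fused onto the carbocycle along the two former alkene carbons. C8-C2 drops to a single bond. C3-N5, drawn triple at the start, is drawn double in the product. The reacting atoms C3, N5, O7, C2 and C8 make a ring of five atoms at the transition state, with a carbonyl group s-cis to the reacting double bond beside it.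

Three things are open. How high is the climb? Where on the path does its top lie? Do the two new bonds close in step, or one after the other?

Two conventions are needed on the way. On bonding, by bond order is meant the Wiberg bond order in the IAO basis, by charge the IAO charge. On energies, what follows is electronic energy at B3LYP-D3(BJ)/def2-SVP in the gas phase wherever nothing else is named, with each barrier counted from the complex of the two partners.

Now move along the path toward the top of the climb and look at the two gaps, carbon to carbon and oxygen to carbon. What separates the atoms there, and what has it cost? In the calculation, 24% into the stretch of the path in which the bonds change, the electronic energy at B3LYP-D3(BJ)/def2-SVP in the gas phase stands at 9.8 kcal/mol above the complex of the two partners; C3-C8 is 2.20 Å long (bond order 0.26), O7-C2 is 2.48 Å long (0.13).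

Where is the top itself? According to the computed path, the transition state comes at 27% of the stretch of the path in which the bonds change. How is that position to be judged? Judged by how far the bond changes have come, the transition state is early.

How high is the top? The path's own geometry level yields a barrier in electronic energy above the complex of the two partners at B3LYP-D3(BJ)/def2-SVP in the gas phase that comes to 9.9 kcal/mol. Single points on the same geometries give a barrier in electronic energy above the complex of the two partners at ωB97M-V/def2-TZVP//B3LYP-D3(BJ)/def2-SVP in the gas phase that comes to 13.6 kcal/mol.

Is there any resting place between the two closures, a point where one new bond stands and the other is still open? The path has a single stage.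

That leaves the sequence of the two new bonds inside this one passage. A useful mark for each bond is the place on the path where it has covered the middle of its own change. For the carbon-carbon bond, C3-C8 reaches half of its change at 38% of the stretch of the path in which the bonds change. For the oxygen-carbon bond, O7-C2 reaches half of its change at 61% of that stretch. As for the sequence as a whole, along the path O7-C2 lags behind C3-C8.

What remains is the product end. The thing to look at there is the new heterocycle: how close each of its two new bonds stands to a full single bond, and where the energy lies relative to the starting complex. Close to the end of the changes, 96% into the stretch of the path in which the bonds change, the electronic energy at B3LYP-D3(BJ)/def2-SVP in the gas phase stands at 27.7 kcal/mol below the complex of the two partners; C3-C8 is 1.53 Å long (bond order 0.97), O7-C2 is 1.63 Å long (0.80).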